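`Cl[C:6]1=[CH:8]C[CH:4]=[CH:2]1.C1CC([CH:7]=[O:3])C1`

Notes on this one, starting from the drawing. Chlorine sits on C6, an inner carbon of the diene in a five-membered ring, and C6 is bonded to C8 and C2. C8 and C4 each carry one hydrogen, and a ring methylene links them. In the other molecule, C7 carries a hydrogen and the cyclobutyl group, and O3 is its carbonyl oxygen.

The reaction as drawn: `Cl[C:6]1=[CH:8]C[CH:4]=[CH:2]1.C1CC([CH:7]=[O:3])C1>>Cl[C:6]1=[CH:2][C@@H:4]2C[C@H:8]1[O:3][C@H:7]2C1CCC1`

As drawn, from left to right, this step is a hetero-Diels-Alder reaction of a diene with a heterodienophile.

C4-C7 and C8-O3 form as new bonds. C2-C6 rises to a double bond. C4-C2 and C6-C8 drop to single bonds, and C7-O3 drops to a single bond. At the saddle point the reacting atoms form a ring of six atoms, and the path is exo, with cyclobutyl as the reference group.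

The forecaster reasoned that the aldehyde had no electron-withdrawing group on its carbon, and that the cyclobutyl group was a plain alkyl group. The chlorine was thought to be no strong activator. The forecaster reasoned that the ring would hold the diene ends in the reactive conformation, which would keep the barrier from being very high. It concluded that a carbonyl partner without activation would react more reluctantly than a simple alkene. The forecaster argued that the carbonyl pi bond given up was stronger than an alkene pi bond, and that the bridged bicyclic product would be a costly ring to make. It expected the step to release energy, but less than an all-carbon cycloaddition with the same diene would.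

Now the height of the climb. For these notes, the level is ωB97M-V/def2-TZVP//B3LYP-D3(BJ)/def2-SVP in the gas phase, the energies are given in electronic energy and a barrier is counted from the separated molecules, unless something else is named. The calculation arrives at a barrier that comes to 22.3 kcal/mol above the separated molecules, in electronic energy at ωB97M-V/def2-TZVP//B3LYP-D3(BJ)/def2-SVP in the gas phase.

The blind forecast of 27.0 kcal/mol for the barrier in electronic energy above the separated molecules at ωB97M-V/def2-TZVP//B3LYP-D3(BJ)/def2-SVP in the gas phase proved 4.7 kcal/mol too high.

That is the bare electronic figure, so the other kinds of energy come next. The line continues with a barrier that comes to 24.3 kcal/mol above the separated molecules, in electronic energy with zero-point energy at ωB97M-V/def2-TZVP//B3LYP-D3(BJ)/def2-SVP in the gas phase, then a barrier that comes to 23.5 kcal/mol above the separated molecules, in enthalpy at ωB97M-V/def2-TZVP//B3LYP-D3(BJ)/def2-SVP in the gas phase. The free energy of activation is the Gibbs energy difference between the saddle point and the separated molecules in their standard state, the quantity that enters a rate constant. For this step the calculation reaches a barrier that comes to 37.8 kcal/mol above the separated molecules, in free energy (harmonic, 1 atm) at ωB97M-V/def2-TZVP//B3LYP-D3(BJ)/def2-SVP in the gas phase, alongside a barrier that comes to 38.3 kcal/mol above the separated molecules, in free energy (low modes after Grimme, 1 atm) at ωB97M-V/def2-TZVP//B3LYP-D3(BJ)/def2-SVP in the gas phase. Changing the standard state brings a barrier that comes to 35.9 kcal/mol above the separated molecules, in free energy (harmonic, 1 M) at ωB97M-V/def2-TZVP//B3LYP-D3(BJ)/def2-SVP in the gas phase, and with it a barrier that comes to 36.4 kcal/mol above the separated molecules, in free energy (low modes after Grimme, 1 M) at ωB97M-V/def2-TZVP//B3LYP-D3(BJ)/def2-SVP in the gas phase.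

Now the same geometries under other methods. With the saddle point and the minima on both sides kept as optimised at B3LYP-D3(BJ)/def2-SVP, the barrier in electronic energy above the separated molecules in the gas phase comes to 19.0 kcal/mol at B3LYP-D3(BJ)/def2-SVP, 17.9 kcal/mol at B3LYP-D3(BJ)/6-31G(d), 22.7 kcal/mol at B3LYP-D3(BJ)/def2-TZVP, 22.1 kcal/mol at M06-2X/6-311+G(d,p) and 22.3 kcal/mol at ωB97M-V/def2-TZVP. Taking the shifts in turn, set against B3LYP-D3(BJ)/def2-SVP, B3LYP-D3(BJ)/6-31G(d)//B3LYP-D3(BJ)/def2-SVP lowers the barrier, counted from the separated molecules, by 1.1 kcal/mol; both barriers are in electronic energy in the gas phase. Then, set against B3LYP-D3(BJ)/def2-SVP, B3LYP-D3(BJ)/def2-TZVP//B3LYP-D3(BJ)/def2-SVP raises the barrier, counted from the separated molecules, by 3.7 kcal/mol; both barriers are in electronic energy in the gas phase. Finally, set against B3LYP-D3(BJ)/def2-SVP, M06-2X/6-311+G(d,p)//B3LYP-D3(BJ)/def2-SVP raises the barrier, counted from the separated molecules, by 3.1 kcal/mol; both barriers are in electronic energy in the gas phase.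

Last question: where does the step lead?

The step has a reaction energy that comes to -6.2 kcal/mol between the minima at the two ends of the path, in electronic energy at ωB97M-V/def2-TZVP//B3LYP-D3(BJ)/def2-SVP in the gas phase.

The same path also has a reaction energy that comes to -1.3 kcal/mol between the minima at the two ends of the path, in electronic energy at B3LYP-D3(BJ)/def2-SVP in the gas phase.

The two sides have a reaction energy that comes to -11.6 kcal/mol between the separate, relaxed molecules of the two sides, in electronic energy at ωB97M-V/def2-TZVP//B3LYP-D3(BJ)/def2-SVP in the gas phase.

The blind forecast of -12.0 kcal/mol for the reaction energy in electronic energy between the separate, relaxed molecules of the two sides at ωB97M-V/def2-TZVP//B3LYP-D3(BJ)/def2-SVP in the gas phase proved 0.4 kcal/mol too low, which counts as a hit.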